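`C[C:7]1(C)N[C:2](=[O:6])O[C:3]1(O)[OH:5]`

I start with the ring in which the bonds change. At the saddle point the reacting atoms form a ring of six: H5, O5, C3, C7, C2, O6, and back to H5. I fix that before anything else.

Now the reactant, `C[C:7]1(C)N[C:2](=[O:6])O[C:3]1(O)[OH:5]`. As drawn it holds a five-membered ring. C7 carries two methyl groups and sits between the nitrogen and C3. C3 carries two hydroxyl groups and the ring oxygen. One of those hydroxyl groups is O5 with H5. C2 is the carbonyl carbon, double bonded to O6, held between the nitrogen and the ring oxygen.

What must happen? I read it off the product, `C[C:7]1(C)N[C:2]1(O[C:3](O)=[O:5])[OH:6]`. C7-C3 breaks. C7-C2 forms. That closes a three-membered ring of C7, the nitrogen and C2. The proton has to travel as well. O5-H5 breaks. O6-H5 forms. C3-O5 rises to a double bond. C2-O6 drops to a single bond. So C3 leaves the carbon skeleton and ends as a carbonic acid unit, still tied to C2 through the old ring oxygen. Two bonds form, two bonds break. I commit to that count.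

Next I need energies, and a convention for them. Here energies are given in electronic energy at B3LYP-D3(BJ)/def2-SVP in the gas phase, unless something else is named, and a barrier is counted from the minimum at the reactant end of the path. The saddle point and the minima on both sides were optimised at B3LYP-D3(BJ)/def2-SVP; every other level is a single point on those structures.

How high is the barrier at the geometry's own level? The calculation gives an 86.8 kcal/mol barrier in electronic energy above the minimum at the reactant end of the path at B3LYP-D3(BJ)/def2-SVP in the gas phase. Where does the product end lie? The computed answer is a reaction energy of 28.8 kcal/mol in electronic energy between the minima at the two ends of the path at B3LYP-D3(BJ)/def2-SVP in the gas phase.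

What does the dispersion term do to this number? I take it away and find an 86.6 kcal/mol barrier in electronic energy above the minimum at the reactant end of the path at B3LYP/def2-SVP//B3LYP-D3(BJ)/def2-SVP in the gas phase. On the term itself, at B3LYP-D3(BJ)/def2-SVP, in electronic energy, the D3(BJ) dispersion term moves the barrier, counted from the minimum at the reactant end of the path, by 0.2 kcal/mol, which counts as about the same. The product end then comes with a reaction energy of 27.1 kcal/mol in electronic energy between the minima at the two ends of the path at B3LYP/def2-SVP//B3LYP-D3(BJ)/def2-SVP in the gas phase.

Now the next level by name. The single points yield an 88.7 kcal/mol barrier in electronic energy above the minimum at the reactant end of the path at M06-2X/def2-TZVP//B3LYP-D3(BJ)/def2-SVP in the gas phase. As for the shift, in electronic energy in the gas phase, the change from B3LYP-D3(BJ)/def2-SVP to M06-2X/def2-TZVP//B3LYP-D3(BJ)/def2-SVP raises the barrier, counted from the minimum at the reactant end of the path, by 1.9 kcal/mol. For the product end I note a reaction energy of 26.7 kcal/mol in electronic energy between the minima at the two ends of the path at M06-2X/def2-TZVP//B3LYP-D3(BJ)/def2-SVP in the gas phase.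

One level remains. How does the same saddle point come out there? I get an 89.4 kcal/mol barrier in electronic energy above the minimum at the reactant end of the path at ωB97M-V/def2-TZVP//B3LYP-D3(BJ)/def2-SVP in the gas phase. The two ends are separated by a reaction energy of 28.6 kcal/mol in electronic energy between the minima at the two ends of the path at ωB97M-V/def2-TZVP//B3LYP-D3(BJ)/def2-SVP in the gas phase. Against the geometry's own level, in electronic energy in the gas phase, the change from B3LYP-D3(BJ)/def2-SVP to ωB97M-V/def2-TZVP//B3LYP-D3(BJ)/def2-SVP raises the barrier, counted from the minimum at the reactant end of the path, by 2.6 kcal/mol.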